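`C/[CH:3]=[C:1](/O)N[NH:2][CH:4]=O`

Formyl shift, read from the drawing first. C3 carries a methyl group and one hydrogen, and it is double-bonded to C1. C1 carries a hydroxyl group and a nitrogen with no label, and that nitrogen is bonded to N2. N2 carries one hydrogen and the formyl group, whose carbon is C4. The step as drawn is `C/[CH:3]=[C:1](/O)N[NH:2][CH:4]=O>>C[CH:3]([CH:4]=O)[C:1]1(O)N[NH:2]1`.

Reading across the arrow: C4-C3 forms, N2-C1 forms, N2-C4 breaks, and C1-C3 drops to a single bond. Two bonds form and one breaks. C4 keeps its oxygen and its hydrogen, so the formyl group stays whole and changes only its partner, from N2 to C3. The nitrogen-nitrogen bond stays in place, and the unlabelled nitrogen stays on C1. C1 keeps its hydroxyl group and ends up bonded to both nitrogens. The product therefore holds a three-membered ring of one carbon and two nitrogens. All atoms stay in one molecule, so this is a rearrangement.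

What would one guess from this alone? The forecaster reasoned that the hydroxyl group on C1 would make C3 the nucleophilic end of the enol. It expected C3 to move onto C4 as the first event. The forecaster argued that N2-C4 was an amide-type linkage that would resist breaking unless a partner bond was forming. N2-C4 should then stretch only once C4-C3 was substantially made. N2-C1 closure was expected to come last, with positive character building at C1. The forecaster pictured a carbon-carbon stage running into a stage of nitrogen migration, so the path should run in two stages. The forecaster reasoned that the new three-membered ring and the lost amide conjugation would make the reaction uphill, and that the transition state should be late. The forecaster judged that paying for both at once would be demanding, and it guessed a figure for the barrier.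

Now the calculation. In it the reacting atoms form a ring of four atoms at the transition state. On the energy side, energies are given in electronic energy at B3LYP-D3(BJ)/def2-SVP in the gas phase, unless something else is named, and a barrier is counted from the minimum at the reactant end of the path. On the bond side, bond orders are Wiberg bond orders in the IAO basis.

Three distances to keep an eye on during the climb: C3 to C4, N2 to C1, N2 to C4. At 50% of the stretch of the path in which the bonds change the electronic energy at B3LYP-D3(BJ)/def2-SVP in the gas phase is 64.3 kcal/mol above the minimum at the reactant end of the path, with C4-C3 at 1.84 Å (bond order 0.50), N2-C1 at 2.09 Å (0.13), N2-C4 at 1.60 Å (0.80).

Where is the top of the climb? The transition state comes at 62% of the stretch of the path in which the bonds change. How high is it? The saddle point carries a 70.0 kcal/mol barrier in electronic energy above the minimum at the reactant end of the path at B3LYP-D3(BJ)/def2-SVP in the gas phase. Beside it stands a 67.4 kcal/mol barrier in electronic energy above the minimum at the reactant end of the path at ωB97M-V/def2-TZVP//B3LYP-D3(BJ)/def2-SVP in the gas phase. The blind forecast of 48.0 kcal/mol for the barrier in electronic energy above the minimum at the reactant end of the path at B3LYP-D3(BJ)/def2-SVP in the gas phase came out 22.0 kcal/mol too low. On placement, the blind forecast that the transition state would be late does not hold: judged by how far the bond changes have come, the transition state is central.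

Do the bonds change together or one after the other? Take the two forming bonds one at a time. C4-C3 is half changed at 49% of the stretch of the path in which the bonds change, and N2-C1 is half changed at 68% of that stretch. The same measure applies to the breaking bond. N2-C4 is half changed at 61% of that stretch. The blind forecast that C4-C3 would change before N2-C1 along the path holds: along the path C4-C3 changes before N2-C1.

And how do the bonds compare at the saddle point? C4-C3 is further along than N2-C1 at the transition state, and C4-C3 is further along than N2-C4 at the transition state. For the profile as a whole, the blind forecast that the path would run in two stages does not hold: the path runs in one stage.

Past the top, the same three distances once more. At 74% of the stretch of the path in which the bonds change the electronic energy at B3LYP-D3(BJ)/def2-SVP in the gas phase is 63.2 kcal/mol above the minimum at the reactant end of the path, with C4-C3 at 1.60 Å (bond order 0.86), N2-C1 at 1.79 Å (0.61), N2-C4 at 1.91 Å (0.36). At 74% of that stretch the path is not yet at its end: the energy there lies 37.7 kcal/mol above the minimum at the product end of the path. The calculation gives a reaction energy of 25.5 kcal/mol in electronic energy between the minima at the two ends of the path at B3LYP-D3(BJ)/def2-SVP in the gas phase. With the geometries unchanged, a better level, ωB97M-V/def2-TZVP, gives this step a reaction energy of +18.4 kcal/mol.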